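`C[C:5](C)=[S+:2][O-:6].C[C:9]#[C:4]c1ncco1`

Look at what stays the same in both reactions. One partner is `C[C:5](C)=[S+:2][O-:6]`: you see C5, carrying two methyl groups, doubly bonded to S2, and O6 on S2. The other partner has a carbon-carbon triple bond between C4 and C9, with a methyl group on C9. Here is one of the two reactions as drawn: `C[C:5](C)=[S+:2][O-:6].C[C:9]#[C:4]c1ncco1>>C[C:5]1(C)[S:2][O:6][C:9](C)=[C:4]1c1ncco1`. Two bonds form, C5-C4 and O6-C9. The product holds a five-membered ring of C5, S2, O6, C9 and C4.

What differs? The group on C4. One member starts from `C[C:9]#[C:4]CC`, with an ethyl group there; the other starts from `C[C:9]#[C:4]c1ncco1`, with an oxazol-2-yl ring there. The change sits directly on an atom that gains a bond: C4 receives C5. What does that do to the barrier, and what do you find at each transition state?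

A word on the energies: barriers are counted from the complex of the two partners; unless something else is named they are given in electronic energy, in the gas phase, at ωB97M-V/def2-TZVP//B3LYP-D3(BJ)/def2-SVP. In the calculation, going from the ethyl member to the oxazol-2-yl member lowers the barrier in electronic energy above the complex of the two partners at ωB97M-V/def2-TZVP//B3LYP-D3(BJ)/def2-SVP in the gas phase by 2.1 kcal/mol, from 30.1 kcal/mol to 28.0 kcal/mol.

Now turn to the two transition states, where the charges are IAO charges and the bond orders are of Wiberg's kind, in the IAO basis, at B3LYP-D3(BJ)/def2-SVP. Which bond do you ask about to begin with? Take the one on the atom that carries the change. How far has C5-C4 come? The share of its change in bond order that C5-C4 has made at the transition state of the ethyl member, 34%, is larger than that at the transition state of the oxazol-2-yl member, 28%. And O6-C9, at the other end of the triple bond? The share of its change in bond order that O6-C9 has made at the transition state of the ethyl member, 27%, and that at the transition state of the oxazol-2-yl member, 32%, are about the same. Within one member you can also set the two bonds side by side: at the transition state of the oxazol-2-yl member, O6-C9 and C5-C4 are about equally far along. Where on the path do these saddle points stand? Here the transition state is early in both members.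

Where does each path end? The reaction energy in electronic energy between the minima at the two ends of the path at ωB97M-V/def2-TZVP//B3LYP-D3(BJ)/def2-SVP in the gas phase for the oxazol-2-yl member, -44.6 kcal/mol, is lower than that for the ethyl member, -38.2 kcal/mol.

Back to the transition states, this time to the charges on the carbon atoms. Begin at C4, the atom with the group: the charge on C4 at the transition state of the ethyl member, -0.11 e, is more positive than that at the transition state of the oxazol-2-yl member, -0.18 e. Move to C5, the atom that C4 is bonding to: the charge on C5 at the transition state of the oxazol-2-yl member, -0.07 e, is more positive than that at the transition state of the ethyl member, -0.10 e. Then go to C9, the atom that receives O6: the charge on C9 at the transition state of the ethyl member, 0.04 e, is more negative than that at the transition state of the oxazol-2-yl member, 0.11 e.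

Does the charge on C9 go along with the barrier in this pair?

In this pair the lower barrier in electronic energy above the complex of the two partners at ωB97M-V/def2-TZVP//B3LYP-D3(BJ)/def2-SVP in the gas phase goes with the more positive charge on C9 at the transition state.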